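`O=[C:9]=[CH:6]F.C1COC(C[CH:5]=[O:3])O1>>O=[C:9]1[C@H:6](F)[C@@H:5](CC2OCCO2)[O:3]1`

`C[CH:6]=[C:9]=O.C1COC(C[CH:5]=[O:3])O1>>C[C@@H:6]1[C:9](=O)[O:3][C@H:5]1CC1OCCO1`

One class holds both reactions shown: taken from left to right as drawn, either one is a [2+2] cycloaddition of a ketene with a carbonyl compound to a beta-lactone.

Both reactions have the same aldehyde on the left-hand side: its carbonyl carbon C5 is double-bonded to O3 and carries a methylene link to a dioxolane ring. Beside the aldehyde stands a ketene, with C9 double-bonded to C6 and to a terminal oxygen. The right-hand side of each reaction is a single molecule, a beta-lactone with a four-membered ring. Its ring runs from O3 to C9, on to C6 and C5, and back to O3. Two bonds form: C6-C5 joins the ketene carbon C6 to the aldehyde carbon, and C9-O3 joins the central ketene carbon to the aldehyde oxygen. C6-C9 drops to a single bond, and C5-O3 drops to a single bond. The one changed group stands on C6, itself an atom whose bonds change: a fluoro group in the fluoro member, a methyl group in the methyl member. On the left-hand side of either member, C6 is the ketene carbon that carries this group and one hydrogen; on the right-hand side, it is the ring carbon between C9 and C5, carrying the same two.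

The reaction energies compared are electronic ones, for the gas phase; the structures of reactants and products were optimised once, at B3LYP-D3(BJ)/def2-SVP, and both levels use them; reaction energies are ranked with their signs, the more negative being the lower, and not ranked at 1.0 kcal/mol or less apart; either member's reaction energy is a difference between the separate, relaxed molecules of the two sides: right-hand side less left-hand side.

For the reaction energy at B3LYP/def2-SVP the calculation returns -43.1 kcal/mol for the fluoro member and -30.4 kcal/mol for the methyl member: a difference of 12.7 kcal/mol, and the fluoro member lies lower.

The reaction energies at B3LYP-D3(BJ)/def2-SVP are -48.0 kcal/mol (the fluoro member) and -35.5 kcal/mol (the methyl member): a difference of 12.5 kcal/mol, and the fluoro member lies lower.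

On paper, the methyl member's reaction forwards and the fluoro member's backwards add up to an exchange, whose energy is the methyl member's reaction energy less the fluoro member's.

On going from B3LYP/def2-SVP to B3LYP-D3(BJ)/def2-SVP the reaction energy of the fluoro member shifts by -4.9 kcal/mol, the one of the methyl member by -5.1 kcal/mol; the difference reads +12.7 kcal/mol at B3LYP/def2-SVP and +12.5 kcal/mol at B3LYP-D3(BJ)/def2-SVP and so changes by 0.2 kcal/mol.

Within the class (461 counted pairs from 357 reactions), a pair's difference changes by a median of 0.9 kcal/mol, against 5.4 kcal/mol for a reaction energy alone, both as sizes; in eight pairs out of ten the change is 1.5 kcal/mol or less; a lower member is named at B3LYP/def2-SVP in 396 pairs; at B3LYP-D3(BJ)/def2-SVP that member stays lower in 379, gives way in none, and the call is too close in 17; this pair is one of the pairs counted for the class.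

On a further pair from this class, take the difference at B3LYP-D3(BJ)/def2-SVP to be its value at B3LYP/def2-SVP: within 1.5 kcal/mol of that value eight times out of ten; the ranking is kept in 379 of 396 ranked pairs; single reaction energies are shifted at least twice as much, 5.4 kcal/mol against 0.9 kcal/mol in the median; what is measured is the change of level, not the error of either level.

In this pair the difference changes by 0.2 kcal/mol, within the rule's 1.5 kcal/mol; the fluoro member stays the lower member, at B3LYP/def2-SVP and at B3LYP-D3(BJ)/def2-SVP.

How often such an estimate holds was counted on some computed cases of the class; for further cases it may hold less often.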